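Take the reaction as drawn and start with what sits on the reacting atoms: `CC[S:3]([CH2:4][CH3:2])=[N:9]C(=O)c1ccncc1>>[CH2:2]=[CH2:4].CC[S:3][NH:9]C(=O)c1ccncc1`. What does sulfur carry? S3 holds two ethyl groups and a double bond to N9. One of these ethyl groups bears the labels: C4 is its methylene carbon, bonded to S3, and C2 is its methyl carbon, with H2 as one of its three hydrogens. And nitrogen? N9 bears no hydrogen in the reactant. Besides S3, it holds a carbonyl carbon, and that carbonyl carbon is attached to a six-membered pyridine ring, at the ring carbon opposite the ring nitrogen. The step drawn here, read from left to right, is a syn elimination of a sulfilimine over five centres, the nitrogen taking the beta hydrogen, giving an alkene and a sulfenamide. Which bonds change? Two bonds break, H2-C2 and C4-S3, and one forms, H2-N9. Between the two carbons, C2-C4 rises to a double bond. What is new on the right-hand side? C2 and C4 now make up ethene, `[CH2:2]=[CH2:4]`. The other product is the sulfenamide `CC[S:3][NH:9]C(=O)c1ccncc1`, in which S3 bears one ethyl group and a single bond to N9, and N9 bears the former H2 beside the carbonyl carbon. In this class one molecule passes through the saddle point; its barriers here are measured from the reactant at its lowest located minimum, at B3LYP-D3(BJ)/def2-SVP, on that level's own geometries and harmonic frequencies, the gas ideal at 1 atm, 298.15 K. A free energy of activation holds more than the electronic barrier: the changes in zero-point energy and thermal enthalpy, and the entropy change times minus the temperature. -3.7 kcal/mol: that is the correction of this step, whose barrier is 26.1 kcal/mol in electronic energy and 22.4 kcal/mol in free energy. With 95 of the class's steps counted the median correction is -3.6 kcal/mol; four in five range from -4.2 kcal/mol to -3.1 kcal/mol; the step told here lies inside that range. On a further step of the class take 3.6 kcal/mol off the electronic barrier and keep a margin of 0.6 kcal/mol: that held in at least four of five counted steps. What the median correction gives here, 22.5 kcal/mol, misses the computed 22.4 kcal/mol by 0.1 kcal/mol: inside the margin. This step's electronic barrier is better taken from ωB97M-V/def2-TZVP, which on the same geometries gives 37.3 kcal/mol.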